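Two aryl groups sit on the reacting atoms of `Fc1cc(F)cc(-[n:4]2[n:2][n:9][c:5](-c3ccccc3)[n:1]2)c1>>Fc1cc(F)cc([N-:4][N+:1]#[C:5]c2ccccc2)c1.[N:2]#[N:9]`. N4 carries a phenyl ring with two fluorine atoms, each meta to N4 and meta to the other. C5 carries a phenyl ring with no further substituent. N1, N2 and N9 carry no group at all. N2 stands next to N4, N9 stands next to C5, and N1 stands between N4 and C5.

As drawn, from left to right, this step is a loss of dinitrogen from a 2,5-disubstituted tetrazole to a nitrile imine.

What is the starting molecule? `Fc1cc(F)cc(-[n:4]2[n:2][n:9][c:5](-c3ccccc3)[n:1]2)c1` is the tetrazole, a five-membered ring of four nitrogen atoms and one carbon atom. Going round it from the nitrogen that bears the fluorinated aryl group, one meets N4, N2, N9, C5 and N1, and then N4 again. The two substituted ring atoms are separated by N1 on one side and by the pair N2 and N9 on the other.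

What comes out at the far end? Two molecules do. `[N:2]#[N:9]` is dinitrogen, made of N2 and N9. `Fc1cc(F)cc([N-:4][N+:1]#[C:5]c2ccccc2)c1` is the nitrile imine, a chain of N4, N1 and C5 that keeps both aryl groups.

Which bonds break? C5-N9 breaks and N4-N2 breaks: two bonds break and none forms. Both are ring bonds of the tetrazole, and they are the two ring bonds that flank the pair N2 and N9.

What becomes of the ring bonds that remain? N2-N9 is a ring bond in the tetrazole and is drawn as the triple bond of dinitrogen in the product. C5-N1 is a ring bond in the tetrazole and is drawn as a triple bond in the nitrile imine. N4 stays attached to N1, and this link closes the chain.

Where do the formal charges stand? The tetrazole is drawn with none. The nitrile imine is drawn with a negative charge on N4, which bears the fluorinated aryl group, and a positive charge on N1, which bears no group. C5 holds its phenyl ring at the end of the triple bond.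

What stays outside the change? The two fluorine atoms and both aryl rings appear unaltered on each side of the arrow.

Counted from the minimum at the reactant end of the path, the energies are electronic, at B3LYP-D3(BJ)/def2-SVP in the gas phase; how far a bond has come is measured by the share made of its change in Wiberg bond order from end to end of the path.

This step's barrier is 37.1 kcal/mol and its reaction energy +16.1 kcal/mol.

At the saddle point C5-N9 measures 1.78 Å (bond order 0.52) and N4-N2 measures 2.23 Å (bond order 0.28).

At the saddle point the two breaking bonds have come 69% of their way on the mean; its class, 74 steps computed alike, has a median of 68%, with eight of ten from 67% to 71%: this step lies inside that span.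

Cut in two at their median reaction energy, +20.4 kcal/mol, these steps stand so: the less uphill half has its saddle points at a median of 68%, the other half at 69%: within a point of each other: in this class the two halves do not part; this step is of the less uphill half.

Three classes computed alike, in the order of their median reaction energies, each with that median and with the median of how far the bonds have come at its saddle points: a 1,3-dipolar cycloaddition of a diazo compound to an alkyne, 233 steps: -44.0 kcal/mol, 27%; a [3,3]-sigmatropic rearrangement of an allylic cyanate or thiocyanate to an isocyanate or isothiocyanate, 162 steps: -29.8 kcal/mol, 38%; this step's class, 74 steps: +20.4 kcal/mol, 68%.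

On a next step of this step's class allow for 3 points to either side of the class's median: eight of ten or more of its steps lie within that.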